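Start with what sits at the reacting atoms in the drawing: `C/[N+:2]([O-:6])=[CH:7]/c1cccs1.COC(=O)[C:4]#[C:1]C(F)(F)F>>COC(=O)[C:4]1=[C:1](C(F)(F)F)[O:6][N:2](C)[C@H:7]1c1cccs1`. The step drawn here, read from left to right, is a 1,3-dipolar cycloaddition of a nitrone to an alkyne. In the nitrone, C7 carries one hydrogen and a thiophene ring, attached through the ring carbon next to sulfur, and is double-bonded to N2. N2 carries a methyl group and O6, with a formal plus charge on N2 and a formal minus charge on O6. The alkyne offers C4 and C1, joined by the triple bond. C4 carries the methyl ester, attached through its carbonyl carbon, and C1 carries the trifluoromethyl group. The two ends of the alkyne bear different groups, and the drawing pairs them with the nitrone in one particular way: C7 joins the ester-bearing C4, and O6 joins C1, the carbon with the trifluoromethyl group. Two bonds form in this step, C7-C4 and O6-C1. The C7-N2 double bond drops to a single bond, and the C4-C1 triple bond drops to a double bond. New in the product is a five-membered ring made of C4, C1, O6, N2 and C7, whose one double bond lies between C4 and C1. C7 is now a stereocentre, drawn as a single configuration, and N2 and O6 carry no formal charge. Barriers from the complex of the two partners, in electronic energy, in the gas phase, on geometries optimised at B3LYP-D3(BJ)/def2-SVP. 14.1 kcal/mol at B3LYP/def2-SVP, 14.2 kcal/mol at B3LYP-D3(BJ)/def2-SVP: this step's barrier moves by +0.1 kcal/mol between the two. Of its class 55 steps are computed alike: for them that move has a median of -1.9 kcal/mol, and eight of ten lie between -3.0 kcal/mol and -0.6 kcal/mol: this step lies over the upper end of that span. The class's median added to the barrier at B3LYP/def2-SVP estimates the barrier at B3LYP-D3(BJ)/def2-SVP for a next step computed alike, 1.3 kcal/mol being the allowance: eight of ten or more of the counted steps lay inside. Left as it stands, this step's 14.1 kcal/mol at B3LYP/def2-SVP lies 0.1 kcal/mol from its barrier at B3LYP-D3(BJ)/def2-SVP; with the median added the sum reads 12.2 kcal/mol and misses by 2.0 kcal/mol: outside the allowance; on this step the median added makes the miss larger, not smaller. This step is one of the 55 steps counted.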